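`FC(F)(F)/[C:7]([CH:9]=[CH2:11])=[CH:10]/[CH:3]=[CH:4]\[CH3:2]`

How high is the barrier of the step that moves H2 from C2 to C11 in `[CH2:11]=[CH:9]/[C:7](=[CH:10]\[CH:3]=[CH:4]/[CH3:2])C(F)(F)F`, giving `[CH2:2]=[CH:4]/[CH:3]=[CH:10]\[C:7](=[CH:9]/[CH3:11])C(F)(F)F`, and which numbers can that barrier be quoted as? H2 sits on the methyl carbon C2, at one end of a conjugated chain of six carbons, and C11 is the methylene end at the other. The trifluoromethyl group sits on C7, an inner carbon of the chain joined to C9 and C10. The H2-C2 bond breaks and the H2-C11 bond forms. C2-C4, C3-C10 and C7-C9 each rise to a double bond, while C4-C3, C10-C7 and C9-C11 each drop to a single bond.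

From the structures one would expect a concerted shift, with the chain coiling into a helix that brings C2 and C11 within reach of H2. The forecaster argued that the drawn geometry allowed this coil with no prior isomerization. The forecaster judged that the trifluoromethyl group would stand aside as a spectator. The forecaster reasoned that the twist of the coil would set the height of the barrier. For the energy of the whole step, the forecaster reasoned that each side had the same kinds of double bond in linear conjugation. It thought that a methyl group on an alkene giving way to another methyl group on an alkene should be a wash.

What follows is electronic energy at ωB97M-V/def2-TZVP on geometries from B3LYP-D3(BJ)/def2-SVP in the gas phase wherever nothing else is named, with each barrier counted from the reactant at its lowest located minimum. The calculation gives a barrier in electronic energy above the reactant at its lowest located minimum at ωB97M-V/def2-TZVP//B3LYP-D3(BJ)/def2-SVP in the gas phase that comes to 27.8 kcal/mol. On the height of this saddle point, the blind forecast of 25.0 kcal/mol for the barrier in electronic energy above the reactant at its lowest located minimum at ωB97M-V/def2-TZVP//B3LYP-D3(BJ)/def2-SVP in the gas phase lies 2.8 kcal/mol under the calculated value. The step as a whole comes with a reaction energy of -0.8 kcal/mol in electronic energy between the separate, relaxed molecules of the two sides at ωB97M-V/def2-TZVP//B3LYP-D3(BJ)/def2-SVP in the gas phase. The blind forecast of -1.0 kcal/mol for the reaction energy in electronic energy between the separate, relaxed molecules of the two sides at ωB97M-V/def2-TZVP//B3LYP-D3(BJ)/def2-SVP in the gas phase lies 0.2 kcal/mol under the calculated value and counts as a hit.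

The same saddle point can also be quoted in other kinds of energy. Zero-point energy is the vibrational energy that a molecule keeps even in its lowest vibrational state. Next in line stands a barrier in electronic energy with zero-point energy above the reactant at its lowest located minimum at ωB97M-V/def2-TZVP//B3LYP-D3(BJ)/def2-SVP in the gas phase that comes to 25.4 kcal/mol. Going from electronic energy to electronic energy with zero-point energy at B3LYP-D3(BJ)/def2-SVP in the gas phase lowers the barrier, counted from the reactant at its lowest located minimum, by 2.4 kcal/mol. For enthalpy the step shows a barrier in enthalpy above the reactant at its lowest located minimum at ωB97M-V/def2-TZVP//B3LYP-D3(BJ)/def2-SVP in the gas phase that comes to 24.3 kcal/mol. Going from electronic energy to enthalpy at B3LYP-D3(BJ)/def2-SVP in the gas phase lowers the barrier, counted from the reactant at its lowest located minimum, by 3.4 kcal/mol. Free energy brings a barrier in free energy (harmonic, 1 atm) above the reactant at its lowest located minimum at ωB97M-V/def2-TZVP//B3LYP-D3(BJ)/def2-SVP in the gas phase that comes to 26.4 kcal/mol. Going from electronic energy to free energy (harmonic, 1 atm) at B3LYP-D3(BJ)/def2-SVP in the gas phase lowers the barrier, counted from the reactant at its lowest located minimum, by 1.3 kcal/mol. The treatment of the low modes gives a barrier in free energy (low modes after Grimme, 1 atm) above the reactant at its lowest located minimum at ωB97M-V/def2-TZVP//B3LYP-D3(BJ)/def2-SVP in the gas phase that comes to 26.5 kcal/mol. The standard state comes last, with a barrier in free energy (harmonic, 1 M) above the reactant at its lowest located minimum at ωB97M-V/def2-TZVP//B3LYP-D3(BJ)/def2-SVP in the gas phase that comes to 26.4 kcal/mol and a barrier in free energy (low modes after Grimme, 1 M) above the reactant at its lowest located minimum at ωB97M-V/def2-TZVP//B3LYP-D3(BJ)/def2-SVP in the gas phase that comes to 26.5 kcal/mol.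

Turning to the level of theory, with the saddle point and the minima on both sides kept as optimised at B3LYP-D3(BJ)/def2-SVP, the barrier in electronic energy above the reactant at its lowest located minimum in the gas phase comes to 22.2 kcal/mol at B3LYP-D3(BJ)/def2-SVP, 25.6 kcal/mol at B3LYP/6-31G(d), 25.6 kcal/mol at M06-2X/6-311+G(d,p), 24.9 kcal/mol at ωB97X-D/6-311+G(d,p) and 27.8 kcal/mol at ωB97M-V/def2-TZVP. Set against the geometry's own level, going from B3LYP-D3(BJ)/def2-SVP to B3LYP/6-31G(d)//B3LYP-D3(BJ)/def2-SVP, in electronic energy in the gas phase, raises the barrier, counted from the reactant at its lowest located minimum, by 3.4 kcal/mol. Going from B3LYP-D3(BJ)/def2-SVP to M06-2X/6-311+G(d,p)//B3LYP-D3(BJ)/def2-SVP, in electronic energy in the gas phase, raises the barrier, counted from the reactant at its lowest located minimum, by 3.4 kcal/mol. Going from B3LYP-D3(BJ)/def2-SVP to ωB97X-D/6-311+G(d,p)//B3LYP-D3(BJ)/def2-SVP, in electronic energy in the gas phase, raises the barrier, counted from the reactant at its lowest located minimum, by 2.7 kcal/mol.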